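Let us begin with what the forecaster sees: the two structures, the bonds that change, the level of theory, the medium and the question. It sees no number of the calculation. We put the same drawing on the board: `C[Si](C)(C)[CH:5]=[N+:1]=[N-:8].FC(F)[C:3]#[CH:9]>>C[Si](C)(C)[C@@H:5]1[N:1]=[N:8][C:3](C(F)F)=[CH:9]1`.

As drawn, from left to right, this step is a 1,3-dipolar cycloaddition of a diazo compound to an alkyne.

Partner A is `C[Si](C)(C)[CH:5]=[N+:1]=[N-:8]`, which bears N1, C5 and N8, and partner B is `[CH:9]#[C:3]C(F)F`, which bears C3 and C9.

Let us read the drawing atom by atom. On the left, C5 carries the trimethylsilyl group and one hydrogen, and it is joined to N1, which is joined to the end nitrogen N8. In the alkyne, C9 is the terminal carbon and C3 carries the difluoromethyl group. On the right stands a five-membered ring of C5, N1, N8, C3 and C9, with the silyl group still on C5. Two bonds form, C5-C9 and N8-C3. C5-N1 drops to a single bond, and C9-C3 is triple on the left and double on the right.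

Now we follow the forecaster's reasoning from these structures. The forecaster reasoned that the trimethylsilyl group would release electrons toward the diazo carbon. It expected this to raise the occupied frontier orbital of the dipole and to make C5 a better nucleophile. The forecaster reasoned that the difluoromethyl group would pull electron density out of the triple bond and would lower the empty frontier orbital of the alkyne. That pairing of an electron-rich dipole with an electron-poor alkyne should narrow the frontier gap. The forecaster inferred a figure for the barrier from that narrowed gap.

The same polarisation should also decide the lengths of the forming bonds. The forecaster argued that the occupied orbital would have its largest coefficient on C5 and that the empty orbital would have its largest coefficient on C9. The forecaster concluded that C5-C9 would be the shorter of the two at the transition state. The forecaster guessed a length for each. The forecaster reasoned that two new sigma bonds would more than pay for a pi bond and the pi system of the dipole. It expected a strongly exothermic step and concluded that the transition state would be early.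

Now we turn to the calculation. What follows is electronic energy at ωB97M-V/def2-TZVP on geometries from B3LYP-D3(BJ)/def2-SVP in the gas phase wherever nothing else is named, with each barrier counted from the separated molecules. From the two partners to the ring, the path runs in one stage, and the saddle point has a single imaginary frequency of 446i cm-1. The reacting atoms there form a ring of five atoms.

Let us start with the separated partners, where we write down the HOMO of partner A at -5.9 eV at B3LYP-D3(BJ)/def2-SVP and the LUMO of partner B at -0.1 eV at B3LYP-D3(BJ)/def2-SVP. Which pairing of frontier orbitals has the smaller gap? The gap from the HOMO of partner B to the LUMO of partner A at B3LYP-D3(BJ)/def2-SVP, 7.4 eV, is larger than the gap from the HOMO of partner A to the LUMO of partner B at B3LYP-D3(BJ)/def2-SVP, 5.8 eV.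

What does it cost to bring each partner into its shape at the saddle point? The calculation gives an electronic distortion energy of partner A of 17.0 kcal/mol at B3LYP-D3(BJ)/def2-SVP in the gas phase. Partner B needs an electronic distortion energy of partner B of 9.7 kcal/mol at B3LYP-D3(BJ)/def2-SVP in the gas phase. Against these two costs we write an electronic interaction energy of -17.9 kcal/mol between the two distorted partners at the transition state at B3LYP-D3(BJ)/def2-SVP in the gas phase. The 17.0 kcal/mol of electronic energy to distort partner A, the 9.7 kcal/mol of electronic energy to distort partner B and the electronic interaction energy of -17.9 kcal/mol between them add up to the barrier of 8.8 kcal/mol in electronic energy above the separated molecules at B3LYP-D3(BJ)/def2-SVP in the gas phase.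

The height we want on the board is a barrier of 13.1 kcal/mol in electronic energy above the separated molecules at ωB97M-V/def2-TZVP//B3LYP-D3(BJ)/def2-SVP in the gas phase. The blind forecast of 14.0 kcal/mol for the barrier in electronic energy above the separated molecules at ωB97M-V/def2-TZVP//B3LYP-D3(BJ)/def2-SVP in the gas phase came out 0.9 kcal/mol too high, which counts as a hit. For the whole step we note a reaction energy of -62.3 kcal/mol in electronic energy between the separate, relaxed molecules of the two sides at ωB97M-V/def2-TZVP//B3LYP-D3(BJ)/def2-SVP in the gas phase.

Next we look at the geometry of the saddle point. The optimised structure has C5-C9 at 2.20 Å at the transition state. The forecast of 2.25 Å for C5-C9 came out 0.05 Å too long, which counts as a hit. For the other new bond we read N8-C3 at 2.33 Å. The forecast of 2.55 Å for N8-C3 came out 0.22 Å too long. In the finished ring we find C5-C9 at 1.46 Å at the product end of the path and N8-C3 at 1.40 Å. Now we watch the motion across the saddle point. C5-C9 makes up 65% of the stretching of the two forming bonds in the imaginary mode, and N8-C3 makes up 35% of the stretching of the two forming bonds in the imaginary mode.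

How far have the bonds come? By bond order is meant the Wiberg bond order in the IAO basis, at B3LYP-D3(BJ)/def2-SVP. For the two forming bonds we have a C5-C9 bond order of 0.34 at the transition state and an N8-C3 bond order of 0.24. Elsewhere in the ring we read a C5-N1 bond order of 1.34, a C9-C3 bond order of 2.53 and an N1-N8 bond order of 2.27. C5-C9 has covered 30% of the way to its product bond order, and N8-C3 has covered 20% of the way to its product bond order. On average the two forming bonds stand at 25% of their change in bond order.

On the position of the saddle point along the path, the blind forecast that the transition state would be early holds: the saddle point is early.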